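Start with the drawing: `c1ccc(CC[C:9]#[CH:5])cc1.C[S:4][OH:8]>>C[S@:4](/[CH:5]=[CH:9]/CCc1ccccc1)=[O:8]`. The alkyne end C5 carries a hydrogen of its own, and its neighbour C9 carries a two-carbon chain ending in a phenyl ring. The other partner has a methyl group on the sulfur S4, and S4 is bonded to O8, which holds H8. Comparing the two sides of the drawing: C9-H8 forms, C5-S4 forms, O8-H8 breaks. C9-C5 is drawn triple on the left and double on the right, and S4-O8 goes from single to double. The step drawn here, read from left to right, is a syn addition of a sulfenic acid to an alkyne over five centres, giving the vinyl sulfoxide.

So what is the barrier of this one saddle point? Which number belongs to which kind of energy, and where does each land once zero-point energy, enthalpy, free energy, low modes and the standard state come in?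

Convention for these notes: read every energy as electronic energy at ωB97M-V/def2-TZVP on geometries from B3LYP-D3(BJ)/def2-SVP in the gas phase unless the sentence names something else, and every barrier as measured from the separated molecules. Bare electronic energy is the place to start, and the calculation gives a barrier of 15.4 kcal/mol above the separated molecules, in electronic energy at ωB97M-V/def2-TZVP//B3LYP-D3(BJ)/def2-SVP in the gas phase. One step on, the computed saddle point has a barrier of 14.2 kcal/mol above the separated molecules, in electronic energy with zero-point energy at ωB97M-V/def2-TZVP//B3LYP-D3(BJ)/def2-SVP in the gas phase. The enthalpy of activation is the enthalpy of the saddle point minus that of the separated molecules, the heat taken up in reaching the saddle point at constant pressure. Then comes a barrier of 13.6 kcal/mol above the separated molecules, in enthalpy at ωB97M-V/def2-TZVP//B3LYP-D3(BJ)/def2-SVP in the gas phase. The next entry is a barrier of 26.9 kcal/mol above the separated molecules, in free energy (harmonic, 1 atm) at ωB97M-V/def2-TZVP//B3LYP-D3(BJ)/def2-SVP in the gas phase. Changing how the low modes are treated leaves a barrier of 27.5 kcal/mol above the separated molecules, in free energy (low modes after Grimme, 1 atm) at ωB97M-V/def2-TZVP//B3LYP-D3(BJ)/def2-SVP in the gas phase. With the standard state changed, the harmonic route arrives at a barrier of 25.0 kcal/mol above the separated molecules, in free energy (harmonic, 1 M) at ωB97M-V/def2-TZVP//B3LYP-D3(BJ)/def2-SVP in the gas phase. Its low-mode partner is a barrier of 25.6 kcal/mol above the separated molecules, in free energy (low modes after Grimme, 1 M) at ωB97M-V/def2-TZVP//B3LYP-D3(BJ)/def2-SVP in the gas phase.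

Where does the path lead? The drawing ends at the vinyl sulfoxide `C[S@@:4](=[O:8])/[CH:5]=[CH:9]/CCc1ccccc1`, with C5 bonded to S4 and the former H8 on C9. The step has a reaction energy of -15.5 kcal/mol between the minima at the two ends of the path, in electronic energy at B3LYP-D3(BJ)/def2-SVP in the gas phase. It also has a reaction energy of -23.8 kcal/mol between the minima at the two ends of the path, in electronic energy at ωB97M-V/def2-TZVP//B3LYP-D3(BJ)/def2-SVP in the gas phase.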